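Exam question: along what path does the step `C/[C:4](=[N:7]\c1ccco1)[O:3][c:1]1ccccc1>>C[C:4]([N:7](c1ccco1)[c:1]1ccccc1)=[O:3]` carry the phenyl ring from O3 to N7, and how high is its barrier?

In the reactant, C4 bears a methyl group, a double bond to N7 and a single bond to O3. O3 links C4 to C1, a carbon of the phenyl ring, and N7 bears a furyl group through a ring carbon next to the furan oxygen. The phenyl ring has no further substituent. Across the step C1-N7 forms and C1-O3 breaks, while in the drawn structures O3-C4 rises to a double bond and C4-N7 drops to a single bond. The step drawn here, read from left to right, is a Chapman rearrangement.

From the structures the forecaster reasoned that N7 would attack C1 from the side of O3. It pictured N7, C4, O3 and C1 joined in one cyclic array in the transition state, and it expected that array to be costly. It expected the phenyl ring to give no help with negative charge at C1 because the ring would carry no electron-withdrawing group. It also expected the furyl group to draw density from N7 and leave a moderate nucleophile. The forecaster judged the barrier from these costs. The forecaster reasoned that N7 would have to bind C1 before O3 could leave. It expected C1-N7 to form somewhat ahead of C1-O3 breaking. It expected both changes to overlap in a single passage through one transition state, with no intermediate. The forecaster argued that the stability of the amide product should keep the transition state from lying late. It reasoned that the cyclic geometry would force progress in both bonds and push the transition state toward the middle. It concluded that the transition state should be central.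

Now the calculation. Energies are given in electronic energy at B3LYP-D3(BJ)/def2-SVP in the gas phase, unless something else is named, and a barrier is counted from the minimum at the reactant end of the path. By bond order is meant the Wiberg bond order in the IAO basis. The bonds to watch are C1-N7 and C1-O3: at 26% of the stretch of the path in which the bonds change the electronic energy at B3LYP-D3(BJ)/def2-SVP in the gas phase is 35.6 kcal/mol above the minimum at the reactant end of the path, with C1-N7 at 2.05 Å (bond order 0.19), C1-O3 at 1.59 Å (0.78).

Where does the transition state lie? The transition state comes at 46% of the stretch of the path in which the bonds change. The blind forecast that the transition state would be central holds: judged by how far the bond changes have come, the transition state is central.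

In the calculation the transition state stands at a 44.5 kcal/mol barrier in electronic energy above the minimum at the reactant end of the path at B3LYP-D3(BJ)/def2-SVP in the gas phase, and beside it stands a 44.2 kcal/mol barrier in electronic energy above the minimum at the reactant end of the path at ωB97M-V/def2-TZVP//B3LYP-D3(BJ)/def2-SVP in the gas phase. On the height, the blind forecast of 37.0 kcal/mol for the barrier in electronic energy above the minimum at the reactant end of the path at B3LYP-D3(BJ)/def2-SVP in the gas phase lies 7.5 kcal/mol under the calculated value.

Do C1-N7 and C1-O3 change together or one after the other? C1-N7 reaches half of its change at 49% of the stretch of the path in which the bonds change, and C1-O3 reaches half of its change at 47% of that stretch. C1-O3 and C1-N7 are about equally far along at the transition state. The blind forecast that C1-N7 would change before C1-O3 along the path stays open: the calculation does not settle it. Now the shape of the path: the forecast that the path would run in one stage holds: along the path the bonds change in one stage.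

Beyond the transition state, C1-N7 and C1-O3 are the bonds to look at again: at 98% of the stretch of the path in which the bonds change the electronic energy at B3LYP-D3(BJ)/def2-SVP in the gas phase is 7.9 kcal/mol above the minimum at the reactant end of the path, with C1-N7 at 1.52 Å (bond order 0.92), C1-O3 at 2.29 Å (0.03). At 98% of that stretch the path is not yet at its end: the energy there lies 22.0 kcal/mol above the minimum at the product end of the path. The calculation gives a reaction energy of -14.1 kcal/mol in electronic energy between the minima at the two ends of the path at B3LYP-D3(BJ)/def2-SVP in the gas phase.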